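I begin with what the forecaster had. It could see the structures and the bonds that change. It could see no number of the calculation. The step as drawn is `n1c(c[c:9](cc1)[Cl:7])-c1n(c2ncccc2n1)CC(N1CCN(C)CC1)=O.C[S-:5]>>n1c(-c2c[c:9]([S:5]C)ccn2)n(CC(N2CCN(C)CC2)=O)c2c1cccn2.[Cl-:7]`. The change drawn is an attack of an anionic nucleophile at an aromatic carbon that bears a halogen. I read the labels first. C9 is a ring carbon of the pyridine ring and bears Cl7. S5 is the anionic sulfur of the methanethiolate. C9-S5 forms and C9-Cl7 breaks.

Now the forecaster's reasoning. The forecaster reasoned that the pyridine nitrogen could take up the negative charge, since attack at C9 would place charge directly on that atom. It expected the ring to be activated and chloride to depart easily. It also expected the sulfur nucleophile to be much less reactive than an oxygen one. The forecaster pictured the thiolate bound by the ring hydrogens and the amide region before attack. It reasoned that a naked anion would gain much from those contacts. It thought that the charge would then have to move to one site on the ring. From these points the forecaster guessed a single barrier.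

For the geometry the forecaster pictured a fairly central transition state. It expected a clear stretch of C9-Cl7. The forecaster argued that a large atom like sulfur would give a long forming bond. It reasoned that the attack would be incomplete when chloride begins to leave.

I turn to the calculation. A neural network potential named OrbMol v2 provided both geometries and energies. Throughout, the measure is gas-phase electronic energy, from the partners' complex.

How high is the step? The computation yields a barrier of 11.9 kcal/mol. The blind forecast of 16.0 kcal/mol for the barrier ended up 4.1 kcal/mol too high. The start is one located arrangement of the partners, in one conformer, which need not be the lowest.

What does the whole step release or cost? I write down a reaction energy of -33.8 kcal/mol, from the first minimum to the last, the products staying together as one complex.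

Next, the bonds at the transition state. GFN2-xTB supplied charges and Wiberg bond orders. The structure carries a C9-S5 bond order of 0.45 in the transition state and a C9-Cl7 bond order of 0.89.

I commit to the lengths now, one bond at a time. For the forming bond, I have C9-S5 at 1.76 Å at the product end of the path and C9-S5 at 2.26 Å at the saddle point. The forecast of 2.20 Å for C9-S5 came out 0.06 Å too short.

The breaking bond remains. Here the optimised structures show a C9-Cl7 length of 1.73 Å in the path's first minimum and C9-Cl7 at 1.80 Å at the transition state. The forecast of 2.08 Å for C9-Cl7 ended up 0.28 Å too long. The potential imitates ωB97M-V/def2-TZVPD. The energy of the saddle point was lowered by three tenths of a kcal/mol, a shift fitted to DFT on related steps.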